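Bonds to make in `c1coc(/[CH:9]=[CH:2]/[CH:3]=[CH:7]/COC[CH:6]=[CH2:5])c1>>c1coc([C@H:9]2[CH2:5][C@H:6]3COC[C@H:7]3[CH:3]=[CH:2]2)c1`: C7-C6 and C9-C5. The step drawn here, read from left to right, is an intramolecular Diels-Alder reaction.

The reactant, `[CH2:5]=[CH:6]COC/[CH:7]=[CH:3]/[CH:2]=[CH:9]/c1ccco1`, is a single open chain with a furan ring at one end and a vinyl group at the other. The furan ring is joined to C9 through the carbon next to its oxygen. C9 is double-bonded to C2, C2 is singly bonded to C3, and C3 is double-bonded to C7, so C9, C2, C3 and C7 make up the diene, with both double bonds drawn trans. Each of these four carbons carries one hydrogen. C7 also carries the tether: a methylene group, the ether oxygen and a second methylene group, which is attached to C6. C6 is double-bonded to C5, the terminal methylene end of the chain. The tether of three atoms thus links C7 of the diene to C6 of the alkene.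

No bond breaks outright in this step. C7-C3 drops to a single bond, C2-C9 drops to a single bond, C6-C5 drops to a single bond, and C3-C2 rises to a double bond.

The product, `[CH:2]1=[CH:3][C@@H:7]2COC[C@@H:6]2[CH2:5][C@@H:9]1c1ccco1`, has two new rings sharing C7-C6: a six-membered carbon ring through C9, C5, C6, C7, C3 and C2, whose one double bond is C3-C2, and a five-membered ring holding the ether oxygen, closed through C7, C6 and the tether. C9 now bears the intact furan ring and one hydrogen, C5 is a ring methylene, and C6 and C7 are ring-fusion carbons with one hydrogen each. C9, C6 and C7 are drawn as stereocentres.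

Barriers from the reactant at its lowest located minimum, in electronic energy, in the gas phase, on geometries optimised at B3LYP-D3(BJ)/def2-SVP. The barrier of this step: 29.1 kcal/mol at B3LYP/def2-SVP; 22.4 kcal/mol at B3LYP-D3(BJ)/def2-SVP; the move, -6.7 kcal/mol. The 329 steps of its class computed alike show -7.3 kcal/mol in the median for that change, eight of ten between -9.0 kcal/mol and -4.6 kcal/mol: this step lies inside that span. The barrier at B3LYP/def2-SVP with the class's median added came within 2.7 kcal/mol of the barrier at B3LYP-D3(BJ)/def2-SVP in eight of ten or more of these steps: allow for as much on a next step of the class. Held against this step: the sum, 21.8 kcal/mol, lies 0.6 kcal/mol from the barrier at B3LYP-D3(BJ)/def2-SVP, 22.4 kcal/mol: inside the allowance.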